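`C1C[N+:2]([O-:5])=[CH:9]C1.COC(=O)C[C:4]#[C:6]C`

One group separates these two reactions: the substituent on C4 of the alkyne. In the (methoxycarbonyl)methyl member, C4 carries a methylene bearing the ester group; in the cyclobutyl member, it carries a four-membered ring of carbons attached directly through one ring atom. The (methoxycarbonyl)methyl member is drawn `C1C[N+:2]([O-:5])=[CH:9]C1.COC(=O)C[C:4]#[C:6]C>>COC(=O)C[C:4]1=[C:6](C)[C@@H:9]2CCC[N:2]2[O:5]1`, and the cyclobutyl member `C1C[N+:2]([O-:5])=[CH:9]C1.C[C:6]#[C:4]C1CCC1>>C[C:6]1=[C:4](C2CCC2)[O:5][N:2]2CCC[C@H:9]21`. Both members share the partner `C1C[N+:2]([O-:5])=[CH:9]C1` and a methyl group on C6.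

Two bonds form, C9-C6 and O5-C4, and the product holds a new five-membered ring of O5, N2, C9, C6 and C4. The C6-C4 triple bond becomes a double bond, and C9-N2 drops to a single bond. The varied group thus stands on an atom that gains a bond, O5-C4, and next to C6, the atom that gains C9-C6. How high is the barrier in each member? Does the change reach the bond at C4, the bond at C6, or both? And where does each reaction end?

Unless something else is named, barriers are counted from the separated molecules and given in electronic energy, in the gas phase, at ωB97M-V/def2-TZVP//B3LYP-D3(BJ)/def2-SVP. In the calculation, from the (methoxycarbonyl)methyl member to the cyclobutyl member the barrier in electronic energy above the separated molecules at ωB97M-V/def2-TZVP//B3LYP-D3(BJ)/def2-SVP in the gas phase goes up by 2.6 kcal/mol, from 12.0 kcal/mol to 14.6 kcal/mol.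

Now for the two transition states. The bond orders are of Wiberg's kind, in the IAO basis, at B3LYP-D3(BJ)/def2-SVP. The bond at the substituted carbon comes up for inspection here. O5-C4 at the transition state of the cyclobutyl member, 2.13 Å, is longer than that bond at the transition state of the (methoxycarbonyl)methyl member, 2.08 Å. The distance at the neighbouring carbon is the next to read, with both forming bonds in view: the optimised structures have C9-C6 at 2.18 Å and O5-C4 at 2.08 Å at the transition state of the (methoxycarbonyl)methyl member, and C9-C6 at 2.17 Å and O5-C4 at 2.13 Å at the transition state of the cyclobutyl member. How far has each bond come? The two members are about the same in the C9-C6 distance, the share of its change in bond order that C9-C6 has made and the share of its change in bond order that O5-C4 has made, all at the transition state. Taking the two bonds within one member, C9-C6 and O5-C4 are about equally far along at the transition state of the (methoxycarbonyl)methyl member. As for the place of the saddle point on the path, the transition state is early in both members.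

Where does the step end? The reaction energy in electronic energy between the separate, relaxed molecules of the two sides at ωB97M-V/def2-TZVP//B3LYP-D3(BJ)/def2-SVP in the gas phase for the (methoxycarbonyl)methyl member, -51.2 kcal/mol, is lower than that for the cyclobutyl member, -49.3 kcal/mol. The energies of the geometry calculation give the pair as well: the barrier in electronic energy above the separated molecules at B3LYP-D3(BJ)/def2-SVP in the gas phase for the (methoxycarbonyl)methyl member, 6.6 kcal/mol, is lower than that for the cyclobutyl member, 9.7 kcal/mol.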